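Look at the two molecules before you think about any energy. The diene `[CH2:8]=[CH:1]/[CH:4]=[CH:6]/Br` carries a bromine on C6, at one end of its four-carbon chain, and an unsubstituted methylene at C8, the other end. The alkene `[CH2:7]=[CH:5]C(=O)OC` carries a methyl ester group on C5, and C7 is a plain methylene. Which bonds have to be made? C8-C5 forms and C6-C7 forms, so a six-membered ring closes, with the bromine and the ester group on ring carbons that have C7 between them. Inside the diene, C1-C4 rises to a double bond while C8-C1 and C4-C6 drop to single bonds, and in the alkene C5-C7 drops to a single bond. At the transition state the reacting atoms form a ring of six atoms, endo, with the diene s-cis.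

How high is the barrier? And does that question have one answer? You need a convention before any number: energies are given in electronic energy at ωB97M-V/def2-TZVP//B3LYP-D3(BJ)/def2-SVP in the gas phase, unless something else is named, and a barrier is counted from the separated molecules. For this saddle point the calculation finds a barrier in electronic energy above the separated molecules at ωB97M-V/def2-TZVP//B3LYP-D3(BJ)/def2-SVP in the gas phase that comes to 17.1 kcal/mol.

Now we go through the kinds of energy in turn. With the vibrations at rest counted in, you get a barrier in electronic energy with zero-point energy above the separated molecules at ωB97M-V/def2-TZVP//B3LYP-D3(BJ)/def2-SVP in the gas phase that comes to 19.0 kcal/mol. What about enthalpy? There, going from electronic energy to enthalpy at B3LYP-D3(BJ)/def2-SVP in the gas phase moves the barrier, counted from the separated molecules, by 1.0 kcal/mol, which counts as about the same. The free energy of activation is the free energy of the transition state minus that of the starting point, thermal and entropic terms included. For our step, going from electronic energy to free energy (harmonic, 1 atm) at B3LYP-D3(BJ)/def2-SVP in the gas phase raises the barrier, counted from the separated molecules, by 15.3 kcal/mol. The result is a barrier in free energy (harmonic, 1 atm) above the separated molecules at ωB97M-V/def2-TZVP//B3LYP-D3(BJ)/def2-SVP in the gas phase that comes to 32.4 kcal/mol. Treat the low modes differently and you have a barrier in free energy (low modes after Grimme, 1 atm) above the separated molecules at ωB97M-V/def2-TZVP//B3LYP-D3(BJ)/def2-SVP in the gas phase that comes to 33.0 kcal/mol.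

Next, keep the geometries and change the level. You will find that with the saddle point and the minima on both sides kept as optimised at B3LYP-D3(BJ)/def2-SVP, the barrier in electronic energy above the separated molecules in the gas phase comes to 10.7 kcal/mol at B3LYP-D3(BJ)/def2-SVP, 21.0 kcal/mol at B3LYP/6-31G(d), 18.8 kcal/mol at ωB97X-D/def2-TZVP and 17.1 kcal/mol at ωB97M-V/def2-TZVP. As shifts, set against B3LYP-D3(BJ)/def2-SVP, B3LYP/6-31G(d)//B3LYP-D3(BJ)/def2-SVP raises the barrier, counted from the separated molecules, by 10.3 kcal/mol, both in electronic energy in the gas phase. Likewise, set against B3LYP-D3(BJ)/def2-SVP, ωB97X-D/def2-TZVP//B3LYP-D3(BJ)/def2-SVP raises the barrier, counted from the separated molecules, by 8.1 kcal/mol, both in electronic energy in the gas phase.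

Which standard state do you want? Back at the convention's level, the other choice gives a barrier in free energy (low modes after Grimme, 1 M) above the separated molecules at ωB97M-V/def2-TZVP//B3LYP-D3(BJ)/def2-SVP in the gas phase that comes to 31.1 kcal/mol.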